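Note to self, so I stop saying "the barrier" as if it were one number: `Cl[C:2]1=[C:4](c2ccccn2)[C@H:9]2CC[C@@H:1]1[C:6]2=[O:7]>>[O+:7]#[C-:6].Cl[C:2]1=[CH:1]CC[CH:9]=[C:4]1c1ccccn1`. C6 is the carbonyl carbon, double-bonded to O7 and joined to C1 and C9, so it forms a one-carbon bridge between those two atoms. C1 stands next to C2, which carries the chlorine. C9 stands next to C4, which carries the pyridine ring through the ring carbon beside its nitrogen. C2 and C4 share a double bond, and a chain of two methylene groups also links C1 to C9.

As drawn, from left to right, this step is a cheletropic loss of carbon monoxide from a cyclic ketone to a diene.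

Two bonds break, C1-C6 and C9-C6, and C6 leaves with O7. C1-C2 rises to a double bond, C4-C9 rises to a double bond, C6-O7 rises to a triple bond, and C2-C4 drops to a single bond.

How high is the climb to the saddle point? Which kind of energy is meant when somebody names that height, and how far does the number move from one kind to the next? With the geometries held, how far does it move from one level to another? And where does the step end up?

Convention for these notes: unless something else is named, barriers are counted from the reactant at its lowest located minimum and given in electronic energy, in the gas phase, at ωB97M-V/def2-TZVP//B3LYP-D3(BJ)/def2-SVP. That places the saddle point at a 39.3 kcal/mol barrier above the reactant at its lowest located minimum, in electronic energy at ωB97M-V/def2-TZVP//B3LYP-D3(BJ)/def2-SVP in the gas phase.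

Now up the ladder of energy kinds. The next rung comes to a 36.6 kcal/mol barrier above the reactant at its lowest located minimum, in electronic energy with zero-point energy at ωB97M-V/def2-TZVP//B3LYP-D3(BJ)/def2-SVP in the gas phase. Enthalpy comes in at a 37.1 kcal/mol barrier above the reactant at its lowest located minimum, in enthalpy at ωB97M-V/def2-TZVP//B3LYP-D3(BJ)/def2-SVP in the gas phase. The free energy of activation is the gap in free energy between the saddle point and the starting minimum, the quantity a rate expression takes. The plain harmonic treatment stands at a 35.9 kcal/mol barrier above the reactant at its lowest located minimum, in free energy (harmonic, 1 atm) at ωB97M-V/def2-TZVP//B3LYP-D3(BJ)/def2-SVP in the gas phase. Treating the low modes separately gives a 36.1 kcal/mol barrier above the reactant at its lowest located minimum, in free energy (low modes after Grimme, 1 atm) at ωB97M-V/def2-TZVP//B3LYP-D3(BJ)/def2-SVP in the gas phase. The other standard state brings a 35.9 kcal/mol barrier above the reactant at its lowest located minimum, in free energy (harmonic, 1 M) at ωB97M-V/def2-TZVP//B3LYP-D3(BJ)/def2-SVP in the gas phase, and its partner with treated low modes is a 36.1 kcal/mol barrier above the reactant at its lowest located minimum, in free energy (low modes after Grimme, 1 M) at ωB97M-V/def2-TZVP//B3LYP-D3(BJ)/def2-SVP in the gas phase.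

The geometries' own level carries the same ladder. On its bottom rung, going from electronic energy to electronic energy with zero-point energy at B3LYP-D3(BJ)/def2-SVP in the gas phase lowers the barrier, counted from the reactant at its lowest located minimum, by 2.7 kcal/mol. On its top rung, going from electronic energy to free energy (low modes after Grimme, 1 M) at B3LYP-D3(BJ)/def2-SVP in the gas phase lowers the barrier, counted from the reactant at its lowest located minimum, by 3.2 kcal/mol.

Now hold the geometries and swap the level. The barrier in electronic energy above the reactant at its lowest located minimum in the gas phase, always with the saddle point and the minima on both sides as optimised at B3LYP-D3(BJ)/def2-SVP, comes to 36.7 kcal/mol at B3LYP-D3(BJ)/def2-SVP, 36.6 kcal/mol at M06-2X/6-311+G(d,p), 43.6 kcal/mol at PBE0-D3(BJ)/def2-SVP, 41.6 kcal/mol at ωB97X-D/def2-TZVP and 39.3 kcal/mol at ωB97M-V/def2-TZVP. Taking them one at a time, set against B3LYP-D3(BJ)/def2-SVP, M06-2X/6-311+G(d,p)//B3LYP-D3(BJ)/def2-SVP moves the barrier, counted from the reactant at its lowest located minimum, by 0.1 kcal/mol: the two values count as about the same; both barriers are in electronic energy in the gas phase. Next, set against B3LYP-D3(BJ)/def2-SVP, ωB97X-D/def2-TZVP//B3LYP-D3(BJ)/def2-SVP raises the barrier, counted from the reactant at its lowest located minimum, by 4.9 kcal/mol; both barriers are in electronic energy in the gas phase. And for the remaining one, set against B3LYP-D3(BJ)/def2-SVP, PBE0-D3(BJ)/def2-SVP//B3LYP-D3(BJ)/def2-SVP raises the barrier, counted from the reactant at its lowest located minimum, by 6.9 kcal/mol; both barriers are in electronic energy in the gas phase.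

Last, the end of the path. The step shows a 10.6 kcal/mol reaction energy between the minima at the two ends of the path, in electronic energy at B3LYP-D3(BJ)/def2-SVP in the gas phase. The step also shows a 7.7 kcal/mol reaction energy between the minima at the two ends of the path, in electronic energy at ωB97M-V/def2-TZVP//B3LYP-D3(BJ)/def2-SVP in the gas phase.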